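`CCC(=O)c1cccc(-[c:7]2[n:3][s:1][c:8](=O)[o:6]2)c1`

Two bonds have to break here, C7-O6 and S1-C8, and no new bond joins atoms that were apart: `CCC(=O)c1cccc(-[c:7]2[n:3][s:1][c:8](=O)[o:6]2)c1>>CCC(=O)c1cccc([C:7]#[N+:3][S-:1])c1.O=[C:8]=[O:6]`.

The step drawn here, read from left to right, is a loss of carbon dioxide from a 1,3,4-oxathiazol-2-one to a nitrile sulfide.

Left side, one molecule: `CCC(=O)c1cccc(-c2nsc(=O)o2)c1`. Its heterocycle has five ring atoms, namely one sulfur, one nitrogen, one oxygen and two carbons, and is attached to a benzene ring. That benzene ring also carries a propanoyl group, meta to the heterocycle. No atom on this side has a formal charge.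

Now the reacting atoms by label. C7 is the ring carbon bonded to the benzene ring, with N3 and O6 as its ring neighbours. C8 is the carbonyl carbon of the heterocycle: it bears an exocyclic oxygen, and its ring neighbours are S1 and O6. S1 has N3 and C8 as its two neighbours, and O6 has C7 and C8.

Right side, two molecules. The first is the nitrile sulfide `CCC(=O)c1cccc([C:7]#[N+:3][S-:1])c1`, in which C7 is bonded to the benzene ring and to N3, and S1 is terminal, bonded to N3 alone. N3 carries a formal plus charge and S1 a formal minus charge. C7-N3 is a ring bond on the left and a triple bond on the right. The second is carbon dioxide, `O=[C:8]=[O:6]`, with C8 at the centre, double-bonded to O6 and to the exocyclic oxygen of the left side. C8-O6 is a ring bond on the left and a double bond on the right.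

The comparison is of electronic energies in the gas phase; a reaction energy is the difference between the separate, relaxed molecules of the two sides; both levels are run on one set of geometries, from B3LYP-D3(BJ)/def2-SVP.

From B3LYP/def2-SVP to B3LYP-D3(BJ)/def2-SVP this step's reaction energy goes from 10.2 kcal/mol to 15.1 kcal/mol: a shift of +4.9 kcal/mol.

Among the 261 steps counted for this class, shifts run from +4.5 kcal/mol to +5.3 kcal/mol in eight cases of ten, with a median of +4.8 kcal/mol; this step, one of those counted, lies inside that span.

Given a further step of the class, the class's rule gives that step's reaction energy at B3LYP-D3(BJ)/def2-SVP as the one at B3LYP/def2-SVP plus 4.8 kcal/mol, usually to within 0.5 kcal/mol (how far that span reaches from its median); the margin tells how well the one level can stand in for the other in this class, not how accurate either is.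

Applied to this step, the rule turns 10.2 kcal/mol into 15.0 kcal/mol (plus 4.8 kcal/mol); the calculation at B3LYP-D3(BJ)/def2-SVP has 15.1 kcal/mol, 0.1 kcal/mol away, inside the margin.

How often such an estimate holds was counted on some computed cases of the class; for further cases it may hold less often.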